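A: The forecaster could see the structures and the bonds that change, and it could see no number from the calculation. The reaction it had in front of it was `c12ccc(cc1cccc2)C[N:8](CCCc1ccccc1)CCC.[CH3:7][Br:6]>>CCC[N@+:8](CCCc1ccccc1)(Cc1ccc2ccccc2c1)[CH3:7].[Br-:6]`.

B: What can anyone read off those structures?

A: N8 carries three carbon groups: a propyl group, a phenylpropyl group and a naphthylmethyl group. N8-C7 forms and C7-Br6 breaks. The product side shows N8 with four carbon groups and a positive formal charge, beside a separate bromide ion. In kind, the step is an SN2 attack on an alkyl halide by a tertiary amine.

B: How did the forecaster reason toward a barrier?

A: The forecaster reasoned that separating charge would cost energy, and that only the attraction within the developing ion pair would offset the cost. It judged that bromide would leave well and that the methyl carbon would offer easy access. It thought that three alkyl-type substituents would make N8 a good donor. From these points it guessed a value for the barrier.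

B: And the two lengths?

A: The forecaster reasoned that charge separation would be unfavourable, so the transition state should come late. It expected C7-Br6 to be stretched well beyond its normal length. It expected N8-C7 to be fairly advanced but clearly longer than a normal ammonium bond. The forecaster thought that the groups around N8 would keep that bond a little long.

B: Where do the numbers come from?

A: The source of the structures and energies is OrbMol v2 (a neural network potential). Counting starts at the two partners' complex, with gas-phase electronic energy, except where stated.

B: How large is the barrier?

A: The step comes out with a 29.4 kcal/mol barrier. The blind forecast of 20.0 kcal/mol for the barrier lies 9.4 kcal/mol under the calculated value. One initial conformer underlies the barrier.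

B: How far have the two bonds changed?

A: Charges and Wiberg bond orders are from GFN2-xTB. The optimised structure has N8-C7 with a bond order of 0.36 at the transition state, and C7-Br6 with a bond order of 0.58.

B: What are the lengths on the bromine side?

A: The computed values are C7-Br6 at 1.94 Å in the path's first minimum and C7-Br6 at 2.45 Å at the saddle. The forecast of 2.50 Å for C7-Br6 is 0.05 Å longer than the calculated value.

B: And on the nitrogen side?

A: In the calculation we have N8-C7 of length 1.50 Å at the path's end and N8-C7 at 2.00 Å at the transition state. The forecast of 2.05 Å for N8-C7 is 0.05 Å longer than the calculated value. The potential mimics ωB97M-V with def2-TZVPD.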